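`C[C:7]1=[CH:4][S:8][C@@H:1]1Cl>>C/[C:7]([CH:4]=[S:8])=[CH:1]\Cl`

`CC(C)O[C@@H:1]1[C:7](C)=[CH:4][S:8]1>>CC(C)O/[CH:1]=[C:7](\C)[CH:4]=[S:8]`

The pair shown is made of two reactions of a single class: from left to right as drawn, a four-electron ring opening of a 2H-thiete each time.

The single change: the chloro member has a chlorine atom on C1, and the isopropoxy member has an isopropoxy group there, bound through its oxygen. The left-hand side of each reaction is a four-membered ring of C1, C7, C4 and S8, with a double bond between C7 and C4 and a methyl group on C7; C1 carries the changed group and one hydrogen. The right-hand side of each is an open chain with S8 at one end and the changed group at the other. In both members S8-C1 breaks and C4-C7 drops to a single bond; S8-C4 rises to a double bond and C7-C1 rises to a double bond. On the left-hand side the changed group sits on C1, an atom of the bond that breaks. On the right-hand side it sits on C1 again, now an end of the C7-C1 double bond.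

Neither kind of energy has structures of its own: structures and harmonic frequencies are those of B3LYP-D3(BJ)/def2-SVP; the four reaction energies are computed at B3LYP-D3(BJ)/def2-SVP for the gas phase; one definition serves both members: right-hand side less left-hand side, taken between the reactant and the product, each at its lowest located minimum; lower means more negative or less positive, and a lower member is named only where the two differ by more than 1.0 kcal/mol; free energy is meant at 298.15 K, with each molecule as an ideal gas at 1 atm.

For the reaction energy in electronic energy the calculation returns -11.6 kcal/mol for the chloro member and -15.8 kcal/mol for the isopropoxy member, so that the isopropoxy member lies 4.2 kcal/mol lower.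

In free energy, -12.2 kcal/mol is computed as the reaction energy of the chloro member, -16.5 kcal/mol as that of the isopropoxy member; the isopropoxy member's reaction energy is the lower of the two, by 4.3 kcal/mol.

The difference, the isopropoxy member's reaction energy less the chloro member's, is itself a reaction energy: that of a formal exchange, the isopropoxy member's reaction run forwards and the chloro member's run backwards.

On going from electronic energy to free energy the reaction energy of the chloro member shifts by -0.6 kcal/mol, the one of the isopropoxy member by -0.7 kcal/mol; that takes the difference from -4.2 kcal/mol to -4.3 kcal/mol: a change of 0.1 kcal/mol.

For this class the count runs over 35 pairs, which draw on 31 reactions: one reaction energy shifts by 0.4 kcal/mol and a pair's difference by 0.3 kcal/mol (median sizes); in eight pairs out of ten the difference changes by 0.7 kcal/mol at most; for the 26 pairs that can be ranked in electronic energy, the ranking in free energy is the same in 26, reversed in none and too close to call in none; that count includes this pair.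

In the case of one more pair from this class, estimate the difference in free energy by the one in electronic energy; eight times out of ten the two lie within 0.7 kcal/mol; of the 26 ranked pairs the ranking survives in 26; the 0.3 kcal/mol of a difference compares with 0.4 kcal/mol for a reaction energy on its own: larger, though not double; agreement between the two settings is counted; the accuracy of the harmonic treatment is a separate matter.

This pair's own difference changes by 0.1 kcal/mol between the two settings, within the rule's 0.7 kcal/mol; the ranking is the same both times: the isopropoxy member lies lower in electronic energy and in free energy.

How often such an estimate holds was counted on some computed cases of the class; for further cases it may hold less often.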